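`c1[cH:8][c:5]([c:4](c(c1)C)[CH3:9])-[n:2]1[n:1]nn[c:7]1[S:3]CC(=O)Nc1c(cccc1)[N+]([O-])=O`

Put your finger on N2-C5, the single bond joining a five-membered ring of four nitrogens and one carbon to a six-membered aromatic ring: `c1[cH:8][c:5]([c:4](c(c1)C)[CH3:9])-[n:2]1[n:1]nn[c:7]1[S:3]CC(=O)Nc1c(cccc1)[N+]([O-])=O`. From C7 the sulfur S3 leads through a short chain to an amide and on to a benzene ring with a nitro group beside the amide nitrogen, and the ring at C5 holds two methyl groups on neighbouring carbons. What happens at the marked bond? No bond forms or breaks: this is a turn around the bond linking two aromatic rings, by way of the flat form. Which atoms have to get past one another? Of the four atoms beside the axis, C7 bears a sulfur substituent, N1 is bare, C4 bears a methyl group and C8 bears a hydrogen. And how do they meet? Going through the plane brings C7 past C8 and N1 past C4. The source of energies and geometries is OrbMol v2, a neural network potential.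

The forecaster saw only the drawing and the motion, and judged this passage the easier of the two flat arrangements, because it paired large with small: sulfur met H8 and the methyl group met the lone pair on N1. It took the sulfur contact with H8 as the worse of the two, with sulfur bulky and sitting near the ring junction, and the methyl against N1 as milder, perhaps softened by a weak attraction between H9 and the lone pair. It reasoned that the outward splay of substituents on the five-membered ring and angle bending at C7 and C4 would absorb part of the cost. It also let some conjugation between the rings return in the flat form and pay back a little. For the start it pictured a strongly twisted form, short of perpendicular, given substitution on one side only and the lone pairs on sulfur. For the barrier it settled on a moderate figure, above that of an unhindered aryl azole and far below that of a pass hindered on both edges.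

Now turn to the calculation. How far do the rings turn? The angle between the two ring planes moves from about 65° through 2° at the saddle to about 80°. The forecast of 71° for the twist at the start was about 6° too wide. What does the top of the path look like? The torsion C7-N2-C5-C4 is 179° at the saddle point. Does the moving bond itself change? N2-C5 stands at 1.44 Å at the saddle point, against 1.43 Å in the form it leaves and 1.43 Å in the form it reaches. And the ring angle at C5? In the form it leaves the angle N2-C5-C8 is 117°, at the saddle point 117°, in the form it reaches 118°. Which atoms meet on each edge? On the edge where C7 faces C8, the closest contact at the transition state is S3···H8 at 2.28 Å. On the edge where N1 faces C4, the closest contact at the saddle point is N1···H9 at 2.44 Å. What does all this cost? The zero is the starting form, with gas-phase electronic energy. The passage carries a 10.4 kcal/mol barrier. The path began from a single starting conformer. On the barrier the forecaster said 8.0 kcal/mol, which is 2.4 kcal/mol too low. What stands behind these numbers? The potential approximates ωB97M-V with def2-TZVPD. And how do the two ends of the path compare? End minus start is 0.6 kcal/mol, too little to call one the lower. Which passage stays open? The passage with C7 facing C4 was not computed.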